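`C/[N+:9]([CH2-:5])=[CH:7]\C#N.C[C:4]#[C:3]CO`

Two bonds have to be made here: C7-C4 forms and C5-C3 forms. They join `[CH2-:5]/[N+:9](C)=[CH:7]/C#N`, whose carbons C5 and C7 both sit on the positively charged N9, to the alkyne `C[C:4]#[C:3]CO`. C7 carries the cyano group, C5 is the formally anionic methylene end. On the alkyne, C4 carries a methyl group and C3 the hydroxymethyl group. C4-C3 drops to a double bond, and C7-N9 drops to a single bond. The product `CC1=C(CO)CN(C)[C@H]1C#N` is a ring of five atoms.

How high is the saddle point between them? That question has several answers, and each one needs its terms named. The convention comes ahead of any value: unless something else is named, an energy here is an electronic energy at ωB97M-V/def2-TZVP on geometries from B3LYP-D3(BJ)/def2-SVP in the gas phase, and a barrier is counted from the separated molecules.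

In these terms the calculation finds a 2.6 kcal/mol barrier in electronic energy above the separated molecules at ωB97M-V/def2-TZVP//B3LYP-D3(BJ)/def2-SVP in the gas phase.

What does the motion of the nuclei add? Zero-point energy is the vibrational energy that a molecule keeps even in its lowest vibrational state. With this term included the same saddle point shows a 4.0 kcal/mol barrier in electronic energy with zero-point energy above the separated molecules at ωB97M-V/def2-TZVP//B3LYP-D3(BJ)/def2-SVP in the gas phase.

What does the step to enthalpy do? On the geometry level itself, going from electronic energy to enthalpy at B3LYP-D3(BJ)/def2-SVP in the gas phase moves the barrier, counted from the separated molecules, by 0.8 kcal/mol, which counts as about the same. The computed value with the refined energies is a 3.4 kcal/mol barrier in enthalpy above the separated molecules at ωB97M-V/def2-TZVP//B3LYP-D3(BJ)/def2-SVP in the gas phase.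

And the free energy? Here the count comes out as a 17.8 kcal/mol barrier in free energy (harmonic, 1 atm) above the separated molecules at ωB97M-V/def2-TZVP//B3LYP-D3(BJ)/def2-SVP in the gas phase.

How much hangs on the treatment of the low modes? Handled after Grimme, they leave a 17.6 kcal/mol barrier in free energy (low modes after Grimme, 1 atm) above the separated molecules at ωB97M-V/def2-TZVP//B3LYP-D3(BJ)/def2-SVP in the gas phase.

Which standard state is meant? With the other standard state and the same treatment of low modes, the climb is a 15.7 kcal/mol barrier in free energy (low modes after Grimme, 1 M) above the separated molecules at ωB97M-V/def2-TZVP//B3LYP-D3(BJ)/def2-SVP in the gas phase.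

From where else can the count begin? With the other starting point, the saddle point stands as an 8.1 kcal/mol barrier in electronic energy above the complex of the two partners at ωB97M-V/def2-TZVP//B3LYP-D3(BJ)/def2-SVP in the gas phase. From that same starting point the optimised structures yield a 10.5 kcal/mol barrier in free energy (low modes after Grimme, 1 atm) above the complex of the two partners at ωB97M-V/def2-TZVP//B3LYP-D3(BJ)/def2-SVP in the gas phase.

How far apart do the two zeros lie on the geometry level? There, counted from the complex of the two partners the barrier in electronic energy at B3LYP-D3(BJ)/def2-SVP in the gas phase is 7.4 kcal/mol higher than counted from the separated molecules. One caution: in a basis of this size each partner borrows the other's basis functions once the two are close, which lowers the complex and the transition state by a few kcal/mol against the separated molecules (basis-set superposition).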